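`C/[CH:8]=[CH:2]/C.C[C:5](=[O:9])[O:1][OH:3]>>C[C@@H:8]1[C@@H:2](C)[O:3]1.C[C:5]([OH:9])=[O:1]`

`C/[CH:8]=[CH:2]/CO.C[C:5](=[O:9])[O:1][OH:3]>>C[C@@H:8]1[C@@H:2](CO)[O:3]1.C[C:5]([OH:9])=[O:1]`

The pair shown is made of two reactions of a single class: from left to right as drawn, an epoxidation of an alkene by a peracid (the Prilezhaev reaction) each time.

Same in the methyl member and the hydroxymethyl member: the peracid on the left-hand side, where C5 carries O9 and O1, O1 is joined to O3, and O3 carries H3; and the carboxylic acid on the right-hand side, with the former H3 on O9. The other partner on the left is an alkene with the double bond C8-C2. On the right it is an epoxide, a three-membered ring of C8, C2 and O3. The right-hand side has three bonds that the left-hand side lacks: C8-O3, C2-O3 and H3-O9. Two bonds are gone: O3-O1 and O3-H3. C8-C2 drops to a single bond, C5-O9 drops to a single bond, and O1-C5 rises to a double bond.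

The one changed group sits on C2: a methyl group in the methyl member, a hydroxymethyl group in the hydroxymethyl member. On the left-hand side it stands on C2 as an alkene carbon, on the right-hand side on C2 as a ring carbon, so on each side it is directly on an atom whose bonds change. The hydroxyl oxygen of the hydroxymethyl group is two bonds from C2.

The level B3LYP-D3(BJ)/def2-SVP and electronic energy are common to the four reaction energies; in the solvent model no structure is relaxed again: reactants and products stand as optimised in the gas phase; lower means more negative or less positive, and a lower member is named only where the two differ by more than 1.0 kcal/mol; for both members the reaction energy is taken between the separate, relaxed molecules of the two sides, right-hand side less left-hand side.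

The reaction energies in the gas phase are -50.1 kcal/mol (the methyl member) and -52.5 kcal/mol (the hydroxymethyl member); the hydroxymethyl member's reaction energy is the lower of the two, by 2.4 kcal/mol.

Taken in a conductor-like polarizable continuum model of toluene, the reaction energy is -51.7 kcal/mol in the methyl member's case and -53.3 kcal/mol in the hydroxymethyl member's: a difference of 1.6 kcal/mol, and the hydroxymethyl member lies lower.

The difference, the hydroxymethyl member's reaction energy less the methyl member's, is what a formal exchange would cost or give: the hydroxymethyl member's reaction forwards together with the methyl member's backwards.

On going from the gas phase to the conductor-like model of toluene the reaction energy of the methyl member shifts by -1.6 kcal/mol, the one of the hydroxymethyl member by -0.8 kcal/mol: the difference goes from -2.4 kcal/mol to -1.6 kcal/mol, a change of 0.8 kcal/mol.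

In this class, where 570 pairs of 412 reactions are counted, a reaction energy shifts by 1.5 kcal/mol in the median, a difference by 0.2 kcal/mol (sizes only); eight in ten differences change by 0.5 kcal/mol at most; 314 pairs can be ranked in the gas phase, and in the conductor-like model of toluene the ranking is unchanged in 302, reversed in none and lost, as too close, in 12; this pair was itself counted.

Looking ahead to the next pair of this class, take the difference as it stands in the gas phase and use that value in the conductor-like model of toluene: eight pairs out of ten stay within 0.5 kcal/mol; the ranking is kept in 302 of 314 ranked pairs; single reaction energies are shifted at least twice as much, 1.5 kcal/mol against 0.2 kcal/mol in the median; agreement between the two settings is counted; the accuracy of the continuum model is a separate matter.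

Carried over unchanged, this pair's difference would be off by 0.8 kcal/mol, outside the 0.5 kcal/mol allowed; the ranking is the same both times: the hydroxymethyl member lies lower in the gas phase and in the conductor-like model of toluene.

How often such an estimate holds was counted on some computed cases of the class; for further cases it may hold less often.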